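A: Begin with what the forecaster could see. It had the two drawn structures, the list of bonds that change, the shape asked about and the method. It had no energy, no distance and no bond order from any calculation.

B: Then let us read the same drawing. What is the starting material?

A: It is `CNC(=O)/[CH:6]=[CH:3]/[O:4][CH2:5]/[CH:8]=[CH:9]\C`. O4 links two unsaturated pieces. One is C6 and C3, a double bond, with the methylamide group on C6. The other begins at the methylene C5 and runs on to the double bond of C8 and C9, and C9 carries a methyl group.

B: And the other side?

A: It is `CNC(=O)[C@H:6]([C@@H:9](C)[CH:8]=[CH2:5])[CH:3]=[O:4]`. C6-C9 forms and O4-C5 breaks. C3-O4 rises to a double bond, the aldehyde, and C5-C8 rises to a double bond, the terminal vinyl group. C6-C3 drops to a single bond, and C8-C9 drops to a single bond.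

B: Six atoms, then, and a ring of six at the transition state, here in the boat shape, with the amide carbonyl s-cis to the C6-C3 double bond. How did the forecaster get from there to a barrier?

A: The forecaster reasoned that the ether oxygen pushes into the vinyl double bond while the amide carbonyl pulls at C6. It expected this polarisation to help the shift, so the climb should come out below that of the unsubstituted parent ether.

B: Did anything count against that?

A: The forecaster thought the boat would bring eclipsing and close flagpole positions. It expected the methyl group on C9 to sit over the ring, so the boat should cost something against a chair. Its guessed barrier was the net of the two effects.

B: And the geometry?

A: The forecaster argued that the polarised substitution would stretch both reacting bonds. It expected C6-C9 to be the longer of the two, since bond making should trail bond breaking in such an ether. The forecaster judged that the bond orders would stand midway, and it guessed a central transition state.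

B: Now the optimised saddle point. Is it a true one?

A: It has a single imaginary frequency of 377i cm-1. In that motion O4-C5 makes up 58% of the stretching of the two forming and breaking bonds in the imaginary mode.

B: How long is the new carbon-carbon contact?

A: The structure shows C6-C9 measuring 2.48 Å at the transition state. For this distance, the forecast of 2.28 Å for C6-C9 is 0.20 Å shorter than the calculated value.

B: And the ether bond that opens?

A: The geometry has O4-C5 measuring 2.03 Å, against O4-C5 measuring 1.43 Å at the reactant end of the path. The blind forecast of 1.93 Å for O4-C5 at the transition state is 0.10 Å shorter than the calculated value and counts as a hit.

B: Lengths are one gauge. What do the bond orders say?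

A: A definition comes before them: by bond order is meant the Wiberg bond order in the IAO basis, by charge the IAO charge, at B3LYP-D3(BJ)/def2-SVP. The calculation finds a bond order of 0.24 for C6-C9 at the transition state and a bond order of 0.35 for O4-C5.

B: As progress along the change?

A: C6-C9 stands at 24% of its change in bond order, and O4-C5 stands at 63% of its change in bond order. On average the two forming and breaking bonds stand at 43% of their change in bond order.

B: Where does that put the saddle point on the way from one side to the other?

A: On its position: the blind forecast that the transition state would be central holds: this is a central transition state.

B: That leaves the energies. Under what convention?

A: What follows is electronic energy at ωB97M-V/def2-TZVP on geometries from B3LYP-D3(BJ)/def2-SVP in the gas phase wherever nothing else is named, with each barrier counted from the reactant at its lowest located minimum.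

B: What separates the two sides?

A: The computed result is a reaction energy in electronic energy between the separate, relaxed molecules of the two sides at ωB97M-V/def2-TZVP//B3LYP-D3(BJ)/def2-SVP in the gas phase that comes to -14.1 kcal/mol.

B: And the climb to the boat?

A: The boat transition state stands at a barrier of 37.7 kcal/mol in electronic energy above the reactant at its lowest located minimum at ωB97M-V/def2-TZVP//B3LYP-D3(BJ)/def2-SVP in the gas phase. As to that height, the blind forecast of 31.0 kcal/mol for the barrier in electronic energy above the reactant at its lowest located minimum at ωB97M-V/def2-TZVP//B3LYP-D3(BJ)/def2-SVP in the gas phase lies 6.7 kcal/mol under the calculated value.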